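`C1CN(CCN1c1cc([c:5]([cH:1]c1)[NH:3][C:4]([C:2](c1ccccc1)([CH3:6])C)=[O:7])Cl)C(=O)c1ccccc1`

Start with the rings. A phenyl sits on the quaternary carbon C2, a chlorinated benzene ring hangs on the amide nitrogen N3 through C5, a piperazine ring joins that benzene ring at the carbon opposite C5, and the far piperazine nitrogen carries a benzoyl group with its own phenyl. Here is the whole molecule: `C1CN(CCN1c1cc([c:5]([cH:1]c1)[NH:3][C:4]([C:2](c1ccccc1)([CH3:6])C)=[O:7])Cl)C(=O)c1ccccc1`. The moving part is C4-N3, the bond between the carbonyl carbon and the amide nitrogen, with O7 on C4 and with C5 and H3 on N3. What happens here is a rotation about the carbon-nitrogen bond of an N-aryl amide. C2 also carries the methyl C6 and another methyl, and the chlorine sits on a ring carbon next to C5. The neural network potential OrbMol v2 supplied both geometries and energies.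

The forecaster had only the drawing and the motion to go on and reasoned from them alone. The start looked like the usual secondary amide arrangement and the favoured form, with C5 beside O7, H3 beside the bulky C2, and N3-H3 perhaps touching the ortho chlorine weakly. The end pressed the aryl ring against C2 with its methyls and phenyl, which the forecaster judged costlier than the ordinary anilide flip, though the ring could twist out of the amide plane and stack somewhat against the phenyl to soften the penalty. Losing the contact between N3-H3 and the chlorine was counted as a further small cost, and the forecaster settled on a moderately uphill step. The barrier was traced to breaking donation from the nitrogen lone pair into the carbonyl, already weakened by the aryl group competing for that pair and by the crowded acyl group straining the start. The gas phase gave the polar planar form no help, and the chlorine contact added slightly, which led to a middling barrier. At the transition state the forecaster pictured N3 pyramidalizing and the axis giving up its partial double bond and stretching.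

Now the calculation. Values are gas-phase electronic energy, counted from the first minimum, unless noted. The path takes a climb of 16.0 kcal/mol in electronic energy to the saddle point. One initial conformer lies behind the barrier. For the barrier in electronic energy the guess, 16.0 kcal/mol, equals what was computed. Add 16.7 kcal/mol as the free energy of activation at 298 K (low modes after Grimme) and 12.7 kcal/mol in electronic energy for the reverse step to the notes.

Next, the end of the step. The end lies 3.3 kcal/mol above the start in electronic energy. The free energy of the step at 298 K comes to 3.9 kcal/mol. The guess for end minus start in electronic energy, 5.5 kcal/mol, ended up 2.2 kcal/mol too high.

Then the geometry around the amide. C5 and H3 trade places: C5 is on the side of O7 in the first minimum, H3 in the second minimum. The torsion angle O7-C4-N3-H3 moves from about 180° through 111° at the transition state to about 5°. The dihedral angle O7-C4-N3-C5 reads -118° at the saddle point, against about 5° in the first minimum and about 170° in the second minimum. At the saddle point both groups on N3 lean away from O7, one on each face of the carbonyl plane. C4-N3 runs from 1.36 Å in the first minimum to 1.45 Å at the transition state and to 1.38 Å in the second minimum. The guess of 1.43 Å for the axis at the saddle point was 0.02 Å too short. In the first minimum the angle sum at N3 is 360°, at the saddle point about 340°, in the second minimum 358°. Just one of the two ways over the top was calculated.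

Beyond the axis, look at C2 with its phenyl and methyls, and at C5 with its ring. C4-C2 is 1.54 Å at all three points. The group joined through C2-C4 turns as well: the dihedral angle C6-C2-C4-O7 reads -137° in the transition state, against about -95° in the first minimum and about -115° in the second minimum. The group joined through N3-C5 turns as well: the tilt about N3-C5, counted from flat, reads about 50° at the saddle point, against about 25° in the first minimum and about 90° in the second minimum. The potential mimics ωB97M-V with def2-TZVPD.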